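In `C[C:1]1=[CH:8][CH:2]=[C:10](C(F)(F)F)[CH2:6][CH2:4]1.C[C:5]#[C:3]C>>C[c:1]1[cH:8][cH:2][c:10](C(F)(F)F)[cH:6][cH:4]1.C/[CH:5]=[CH:3]\C`, two bonds have to be made, H6-C5 and H4-C3, and two have to be broken, C6-H6 and C4-H4. As drawn, from left to right, this step is a transfer of two hydrogens from a cyclohexadiene to an alkyne, drawn as one step. The cyclohexadiene is a six-membered carbon ring whose atoms run C1, C8, C2, C10, C6, C4. Its double bonds are C1-C8 and C2-C10, joined through the single bond C8-C2. C1 bears a methyl group and C10 a trifluoromethyl group, at opposite positions of the ring. The reacting ring atoms C6 and C4 are two neighbouring methylene carbons: C6 is attached to C10, and C4 is attached to C1. The alkyne is a chain of four carbons, in which C5 and C3 are joined by a triple bond and each carries one methyl group and no hydrogen. H6 passes from C6 to C5, and H4 passes from C4 to C3. On the product side the ring is a benzene ring with its methyl and trifluoromethyl groups para to each other, and C6 and C4 each keep one hydrogen. C6-C4 gains double-bond character, as do C6-C10, C4-C1 and C8-C2, and C1-C8 and C2-C10 are now bonds of the benzene ring. The second product is an alkene with C5-C3 drawn as a double bond; each of its carbons holds a methyl group and one transferred hydrogen, and the two methyl groups stand cis. The comparison is of electronic energies in the gas phase; each reaction energy is taken between the separate, relaxed molecules of the two sides; the two levels differ in how the energy is computed, not in the structures: the geometries are those of B3LYP-D3(BJ)/def2-SVP. From B3LYP-D3(BJ)/def2-SVP to B3LYP-D3(BJ)/def2-TZVP this step's reaction energy goes from -43.3 kcal/mol to -42.6 kcal/mol: a shift of +0.7 kcal/mol. Among the 46 steps counted for this class, shifts run from +0.6 kcal/mol to +1.4 kcal/mol in eight cases of ten, with a median of +0.9 kcal/mol; this step is among those counted and lies inside that span. Given a further step of the class, the class's rule gives that step's reaction energy at B3LYP-D3(BJ)/def2-TZVP as the one at B3LYP-D3(BJ)/def2-SVP plus 0.9 kcal/mol, usually to within 0.5 kcal/mol, that span's farthest reach from its median; that margin is on the change of level alone; 0.5 kcal/mol of margin on a median of 0.9 kcal/mol is more than half: what carries to a further step is the direction of the shift more than its size. This step by the rule: -43.3 kcal/mol plus 0.9 kcal/mol comes to -42.4 kcal/mol, where B3LYP-D3(BJ)/def2-TZVP gives -42.6 kcal/mol; the difference, 0.2 kcal/mol, is inside the margin; if the 0.9 kcal/mol is left out, the gap comes to 0.7 kcal/mol.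

How often such an estimate holds was counted on some computed cases of the class; for further cases it may hold less often.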